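Notes to self: one saddle point, and "the barrier" can mean several different numbers. Start from the drawing: `COC(=O)[C:5]#[N+:6][O-:8].CN(c1ccccc1)[C:2]#[N:4]>>COC(=O)[c:5]1[n:6][o:8][c:2](N(C)c2ccccc2)[n:4]1`. C5 carries the methyl ester group and is triple-bonded to N6, which is bonded to O8. As drawn, N6 has the formal plus charge and O8 the formal minus. C2 is the carbon of the cyano group: it is triple-bonded to N4, and its other neighbour is a nitrogen bearing a methyl group and a phenyl group.

As drawn, from left to right, this step is a 1,3-dipolar cycloaddition of a nitrile oxide to a cyano group.

Two bonds form, C5-N4 and O8-C2. In the product, C5 is bonded to N6 and N4, and C2 is bonded to O8 and N4, while the ester group stays on C5. At the saddle point, the reacting atoms C5, N6, O8, C2 and N4 form a ring of five atoms.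

Questions to keep in view. How high is this saddle point? How much does that height move when the structures stay put and only the method changes? What energy separates the two ends of the path?

First, the convention for these notes: unless something else is named, barriers are counted from the separated molecules and given in electronic energy, in the gas phase, at ωB97M-V/def2-TZVP//B3LYP-D3(BJ)/def2-SVP. For this cycloaddition, the calculation gives a 13.2 kcal/mol barrier above the separated molecules, in electronic energy at ωB97M-V/def2-TZVP//B3LYP-D3(BJ)/def2-SVP in the gas phase.

Now the structures stay put and the method changes. One set of structures, the saddle point and the minima on both sides as optimised at B3LYP-D3(BJ)/def2-SVP, gives a barrier in electronic energy above the separated molecules in the gas phase of 8.9 kcal/mol at B3LYP-D3(BJ)/def2-SVP, 9.4 kcal/mol at PBE0-D3(BJ)/def2-SVP, 15.9 kcal/mol at ωB97X-D/def2-TZVP and 13.2 kcal/mol at ωB97M-V/def2-TZVP.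

Next come two shifts, each taken against the method that produced the geometries. For the first pair, in electronic energy in the gas phase, the change from B3LYP-D3(BJ)/def2-SVP to PBE0-D3(BJ)/def2-SVP//B3LYP-D3(BJ)/def2-SVP moves the barrier, counted from the separated molecules, by 0.5 kcal/mol: the two values count as about the same. For the second pair, in electronic energy in the gas phase, the change from B3LYP-D3(BJ)/def2-SVP to ωB97X-D/def2-TZVP//B3LYP-D3(BJ)/def2-SVP raises the barrier, counted from the separated molecules, by 7.0 kcal/mol.

That leaves the question of where the step leads. The step has a -48.6 kcal/mol reaction energy between the minima at the two ends of the path, in electronic energy at B3LYP-D3(BJ)/def2-SVP in the gas phase. It also has a -56.5 kcal/mol reaction energy between the minima at the two ends of the path, in electronic energy at ωB97M-V/def2-TZVP//B3LYP-D3(BJ)/def2-SVP in the gas phase.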